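`Br[C:6]#[N+:9][O-:7].FC(F)(F)/[N:2]=[CH:3]/c1ccccc1>>FC(F)(F)[N:2]1[C:6](Br)=[N:9][O:7][C@H:3]1c1ccccc1`

`[CH:6]#[N+:9][O-:7].FC(F)(F)/[N:2]=[CH:3]/c1ccccc1>>FC(F)(F)[N:2]1[CH:6]=[N:9][O:7][C@H:3]1c1ccccc1`

As drawn, from left to right, either reaction is a 1,3-dipolar cycloaddition of a nitrile oxide to an imine.

The bromo member and the hydrogen member share one imine and one set of bond changes. The imine carries a trifluoromethyl group on N2 and a phenyl ring on C3, and C3 also bears one hydrogen. Its partner in each case is a nitrile oxide, a chain of C6, N9 and O7 with a triple bond between C6 and N9, a formal positive charge on N9 and a formal negative charge on O7.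

In both members two bonds form: C6-N2 forms between the carbon end of the nitrile oxide and the imine nitrogen, and O7-C3 forms between its oxygen end and the imine carbon. As drawn, no bond breaks. N2-C3 drops to a single bond, and C6-N9 drops to a double bond.

One group is changed. The bromo member has a bromine atom on C6, and the hydrogen member has a hydrogen atom there. This group sits directly on a reacting atom, one that gains a bond to N2.

Each product is a ring of five atoms, running N2, C6, N9, O7, C3, with a double bond between C6 and N9 and no formal charges. C3 is a stereocentre with its phenyl ring and hydrogen, N2 retains the trifluoromethyl group, and C6 retains the bromine atom in the bromo member and the hydrogen atom in the hydrogen member.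

The numbers compared are electronic energies in the gas phase; either member's barrier starts from the separated molecules; two barriers that lie 1.0 kcal/mol or less apart count as too close to call; each structure is the one optimised at B3LYP-D3(BJ)/def2-SVP, whatever the level of its energy.

For the bromo member the barrier at B3LYP-D3(BJ)/def2-SVP is 5.6 kcal/mol, for the hydrogen member it is 9.5 kcal/mol; the gap is 3.9 kcal/mol, and the lower barrier is the bromo member's.

The bromo member comes to a barrier of 8.5 kcal/mol at B3LYP-D3(BJ)/def2-TZVP, the hydrogen member to one of 12.5 kcal/mol; the gap is 4.0 kcal/mol, and the lower barrier is the bromo member's.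

Going from B3LYP-D3(BJ)/def2-SVP to B3LYP-D3(BJ)/def2-TZVP, the barrier of the bromo member moves by +2.9 kcal/mol, that of the hydrogen member by +3.0 kcal/mol; the gap, the hydrogen member's barrier less the bromo member's, goes from +3.9 kcal/mol to +4.0 kcal/mol: a move of 0.1 kcal/mol.

With 70 pairs of 61 reactions of this class counted, a gap moves by 0.6 kcal/mol in the median where a barrier moves by 3.1 kcal/mol (sizes alone), and by 1.1 kcal/mol or less in eight pairs of ten; counted over the 59 pairs whose gap is called at B3LYP-D3(BJ)/def2-SVP: the same order at B3LYP-D3(BJ)/def2-TZVP in 51, the other order in none, too close to call in 8; the count takes in this pair too.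

Should a further pair of this class come up, the gap at B3LYP-D3(BJ)/def2-SVP carries over to B3LYP-D3(BJ)/def2-TZVP as it is, within 1.1 kcal/mol in eight cases of ten; a single barrier is another matter: its median move, 3.1 kcal/mol, is at least twice the gap's, 0.6 kcal/mol; what is counted is what the change of level does to a pair's gap, not the error of either level.

The gap of this pair moves by 0.1 kcal/mol, which lies within the 1.1 kcal/mol that covers eight cases of ten; the order of the two holds, with the bromo member the lower at B3LYP-D3(BJ)/def2-SVP as at B3LYP-D3(BJ)/def2-TZVP.

How often such an estimate holds was counted on some computed cases of the class; for further cases it may hold less often.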